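Start with the bonds you have to make and break, and read their atom labels off the reaction as drawn: `C[NH:3][C:1](=O)NC[CH:6]=[O:5]>>C[NH:3][CH:6]1CN[C:1](=O)[O:5]1`. A class here gathers steps in which the same bonds change; in this step a carbon-nitrogen bond forms, a carbon-oxygen bond forms, a carbon-nitrogen bond breaks and a carbon-oxygen double bond becomes a single bond; its fellow members are steps that start from one molecule, from two public data sets, recomputed here. The class takes in which changing bonds share an atom and leaves out all else in a structure; in size the members go up to 9 non-hydrogen atoms.

Which bonds are they, by label? C6-N3 forms, C1-O5 forms, C1-N3 breaks, and C6-O5 drops to a single bond. What do you start from? The reactant `C[NH:3][C:1](=O)NC[CH:6]=[O:5]` is an open chain that holds a urea and ends in an aldehyde. C1 is the urea carbon, and it carries a carbonyl oxygen, N3 and the other urea nitrogen. N3 bears a methyl group and a hydrogen. The other nitrogen is joined through a methylene group to C6, the aldehyde carbon, which bears one hydrogen and is double-bonded to O5. And at the saddle point? There the reacting atoms C1, N3, C6 and O5 form a ring of four atoms. What is new in the product `C[NH:3][CH:6]1CN[C:1](=O)[O:5]1`? It has a five-membered ring, a cyclic carbamate, made up of C1, O5, C6, the methylene carbon and the other nitrogen. O5 now links C1 and C6, and C6 now bears N3 as a methylamino group outside the ring.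

The two barriers are taken from the minimum at the reactant end of the path; one level serves throughout, B3LYP-D3(BJ)/def2-SVP in the gas phase, for geometries and harmonic frequencies too; in this class one molecule passes through the saddle point. At absolute zero the vibrations still hold energy, the zero-point energy; its change up to the saddle point corrects the electronic barrier. The electronic barrier of this step, 42.7 kcal/mol, becomes 43.3 kcal/mol with zero-point energy: the correction amounts to +0.6 kcal/mol. Four in five of 104 counted steps of the class show a correction from -3.2 kcal/mol to -0.8 kcal/mol, median -1.8 kcal/mol; this step's correction lies over that range. On a further step of the class take 1.8 kcal/mol off the electronic barrier and keep a margin of 1.4 kcal/mol: that held in at least four of five counted steps. For this step the median correction gives 40.9 kcal/mol, the computed barrier 43.3 kcal/mol: a gap of 2.4 kcal/mol, outside the margin.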